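Let us put the two reactants on the board next to each other: `C/[C:3](O)=[C:1](/C)[CH:4](C)[OH:2]` for the methyl member and `C/[C:3](O)=[C:1](/C)[CH:4](O)[OH:2]` for the hydroxy member. In both, C3 bears a methyl group and a hydroxy group and is doubly bonded to C1, which has a methyl group of its own. C1 is singly bonded to C4, and C4 holds the hydroxy oxygen O2. The products are `C[C:3](O)([OH:2])/[C:1](C)=[CH:4]/C` and `C[C:3](O)([OH:2])/[C:1](C)=[CH:4]/O`. Reading reactant against product, C4-O2 breaks and C3-O2 forms. C3-C1 drops to a single bond and C4-C1 rises to a double bond. The four reacting atoms make a ring of four at the saddle point.

The one change is the group on C4: a methyl group in one member, a second hydroxy group in the other. C4 is an atom that gives up a bond, and the varied group sits directly on it. What does this exchange do to the barrier? How long is each carbon-oxygen contact at the saddle point, and how evenly do the bonds change?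

We need a convention for the energies: energies are given in electronic energy at B3LYP-D3/TZVP in the gas phase, unless something else is named, and a barrier is counted from the reactant as the data set optimised it on its own. The energies are the RGD1 data set's own, at B3LYP-D3/TZVP; the set assigned each saddle point to its reaction with a trained classifier and reports no path followed from any of them at a DFT level; bond orders and charges are ours, at B3LYP-D3(BJ)/def2-SVP on the data set's geometries. For the barrier, the calculation gives that the barrier in electronic energy at B3LYP-D3/TZVP in the gas phase (above the reactant as the data set optimised it on its own) of the hydroxy member and that of the methyl member lie 0.2 kcal/mol apart, which counts as about the same.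

Now the transition states, where the bond orders are of Wiberg's kind, in the IAO basis, at B3LYP-D3(BJ)/def2-SVP on the data set's geometries. The varied group stands on C4. The bond we ask about is C4-O2, set against C3-O2. The calculation finds that C4-O2 at the transition state of the methyl member, 2.24 Å, is shorter than C3-O2, 2.31 Å, and that C4-O2 is further along than C3-O2 at the transition state of the methyl member. Turning to the other reactant, it finds that C3-O2 at the transition state of the hydroxy member, 2.34 Å, is longer than C4-O2, 2.27 Å, and that at the transition state of the hydroxy member, C3-O2 is less advanced than C4-O2. Side by side, the two members are about the same in the C3-O2 distance, the C4-O2 distance and the mean share of their change in bond order that the two forming and breaking bonds have made, all at the transition state. On the position of the saddle point, the transition state is central in both members.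

How evenly do the four bonds change? The calculation gives that the synchronicity at the transition state of the hydroxy member, 0.52, is smaller than that at the transition state of the methyl member, 0.60.

What remains is the product side, and the calculation gives that the reaction energy in electronic energy at B3LYP-D3/TZVP in the gas phase (between the molecules of the two sides, each as the data set optimised it on its own) for the methyl member, -7.1 kcal/mol, is lower than that for the hydroxy member, -2.8 kcal/mol.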